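Put yourself in the forecaster's seat, with nothing but two drawings in front of you. The forecaster thought at once of a sigmatropic shift running through a cyclic arrangement of six atoms. Here is the starting material, `Br/[CH:5]=[CH:6]/[O:1][CH2:4][CH:3]=[CH2:9]`, and here is what it turns into, `Br[C@H:5]([CH2:9][CH:3]=[CH2:4])[CH:6]=[O:1]`. Read the labels with me. O1 sits between C6 and C4. C5 carries the bromine. C9 is the methylene end of the allyl part. In the product, C5 is joined to C9, and O1 has let go of C4. Two bonds do the main work: C5-C9 forms and O1-C4 breaks. Around them the drawn double bonds move: C6-O1 rises to a double bond, C4-C3 rises to a double bond, C5-C6 drops to a single bond, and C3-C9 drops to a single bond. The ring of reacting atoms is taken in its boat shape.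

How did the forecaster get from there to a barrier? The forecaster reasoned from a typical chair value for this kind of shift. It reasoned that the boat would cost an extra penalty on top of that. The forecaster thought the bromine on C5 would change the barrier only slightly, perhaps upward.

And the geometry? The forecaster expected a somewhat dissociative saddle point. The breaking bond should be stretched past its normal length, and the forming bond should still be long. It reasoned that the boat would make the forming bond a little longer than a chair would.

Where on the path would the saddle point lie? The forecaster judged that bond breaking and bond making would both be about equally advanced. With a strong driving force as well, it expected a saddle point near the middle of the path.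

Now to the calculation, beginning with geometry. Take the breaking bond. The ether link starts with an O1-C4 distance of 1.42 Å at the reactant end of the path, and the optimised saddle point has an O1-C4 distance of 1.99 Å at the transition state. For this length, the forecast of 1.98 Å for O1-C4 came out 0.01 Å too short, which counts as a hit. What about the new carbon-carbon bond? The same structure shows a C5-C9 distance of 2.45 Å. The forecast of 2.28 Å for C5-C9 came out 0.17 Å too short. For scale, the finished bond has a C5-C9 distance of 1.52 Å at the product end of the path.

Lengths tell you where the atoms are; how far have the bonds themselves changed? A word on terms: by bond order is meant the Wiberg bond order in the IAO basis, by charge the IAO charge, at B3LYP-D3(BJ)/def2-SVP. At the saddle point you find a bond order of 0.37 for O1-C4 at the transition state and a bond order of 0.27 for C5-C9. Turned into progress, O1-C4 has covered 60% of the way to its product bond order, while C5-C9 has covered 26% of the way to its product bond order. So bond breaking runs ahead of bond making, whereas the forecaster had expected them to be about equally advanced. As for the two of them, on average the two forming and breaking bonds stand at 43% of their change in bond order. On the place of the saddle point along the path: the blind forecast that the transition state would be central holds: this is a central transition state.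

One check on the nature of this point: the vibrational analysis yields a single imaginary frequency of 402i cm-1, and the path has a single stage.

That leaves the energy. The convention is this: the level is ωB97M-V/def2-TZVP//B3LYP-D3(BJ)/def2-SVP in the gas phase and the energies are given in electronic energy, unless something else is named; a barrier is counted from the minimum at the reactant end of the path. Which way does the reaction run overall? The two minima are separated by a reaction energy of -19.6 kcal/mol in electronic energy between the minima at the two ends of the path at ωB97M-V/def2-TZVP//B3LYP-D3(BJ)/def2-SVP in the gas phase. How high is the climb? At the geometry's own level you get a barrier of 29.2 kcal/mol in electronic energy above the minimum at the reactant end of the path at B3LYP-D3(BJ)/def2-SVP in the gas phase. The reference functional on the same structures returns a barrier of 35.4 kcal/mol in electronic energy above the minimum at the reactant end of the path at ωB97M-V/def2-TZVP//B3LYP-D3(BJ)/def2-SVP in the gas phase. Against that number, the blind forecast of 33.5 kcal/mol for the barrier in electronic energy above the minimum at the reactant end of the path at ωB97M-V/def2-TZVP//B3LYP-D3(BJ)/def2-SVP in the gas phase came out 1.9 kcal/mol too low, which counts as a hit.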